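`C[C@@:6]12C[O:2][C:9](=O)[C@@H:8]1C2`

Bonds to sort out. C6-O2 forms. C6-C8 breaks. C9-O2 breaks. That is the whole ledger of made and broken bonds, and I write the step down as `C[C@@:6]12C[O:2][C:9](=O)[C@@H:8]1C2>>C[C@@:6]1(C[CH:8]=[C:9]=O)C[O:2]1`.

Now I read the reactant, `C[C@@:6]12C[O:2][C:9](=O)[C@@H:8]1C2`. C6 carries a methyl group and is shared by two fused rings. One is a three-membered carbon ring that holds C6 and C8. The other is a five-membered lactone, in which O2 is tied to the carbonyl carbon C9 and reaches C6 through a methylene group.

What does the product look like? In `C[C@@:6]1(C[CH:8]=[C:9]=O)C[O:2]1` O2 sits on C6 and closes a three-membered ring with that same methylene group. C8-C9 rises to a double bond, and C9 keeps its own oxygen. The old cyclopropane methylene now links C6 to C8 as an open chain.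

I commit to the shape of the crossing. At the saddle point the reacting atoms O2, C6, C8 and C9 form a ring of four atoms.

How high is the climb? And how does the number differ from one level of theory to another? I need a convention before any energy: what follows is electronic energy at B3LYP-D3(BJ)/def2-SVP in the gas phase wherever nothing else is named, with each barrier counted from the minimum at the reactant end of the path.

The geometries come from that same level. For the saddle point I note that the barrier in electronic energy above the minimum at the reactant end of the path in the gas phase, always with the saddle point and the minima on both sides as optimised at B3LYP-D3(BJ)/def2-SVP, comes to 75.3 kcal/mol at B3LYP-D3(BJ)/def2-SVP, 83.0 kcal/mol at M06-2X/def2-TZVP and 79.4 kcal/mol at ωB97M-V/def2-TZVP.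

Next, the shifts against the starting level, one name at a time. For the second name, going from B3LYP-D3(BJ)/def2-SVP to M06-2X/def2-TZVP//B3LYP-D3(BJ)/def2-SVP, in electronic energy in the gas phase, raises the barrier, counted from the minimum at the reactant end of the path, by 7.7 kcal/mol. For the third name, going from B3LYP-D3(BJ)/def2-SVP to ωB97M-V/def2-TZVP//B3LYP-D3(BJ)/def2-SVP, in electronic energy in the gas phase, raises the barrier, counted from the minimum at the reactant end of the path, by 4.1 kcal/mol.

What about the two ends of the path? The calculation finds a reaction energy of 36.2 kcal/mol in electronic energy between the minima at the two ends of the path at B3LYP-D3(BJ)/def2-SVP in the gas phase. The second name yields a reaction energy of 35.9 kcal/mol in electronic energy between the minima at the two ends of the path at M06-2X/def2-TZVP//B3LYP-D3(BJ)/def2-SVP in the gas phase. With the third name I get a reaction energy of 36.5 kcal/mol in electronic energy between the minima at the two ends of the path at ωB97M-V/def2-TZVP//B3LYP-D3(BJ)/def2-SVP in the gas phase.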